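Two bonds have to change in `COC(=O)CC[CH2:2][N+:4]#[C-:9]>>COC(=O)CC[CH2:2][C:9]#[N:4]`: C2-C9 forms and C2-N4 breaks. The step drawn here, read from left to right, is a rearrangement of an isocyanide to a nitrile.

The reactant is a methyl ester whose chain ends in an isocyano group. Read from the ester end, the drawn structure runs as follows: a methoxy group on the carbonyl carbon, then three methylene groups, the third of which is C2, then N4, then the terminal C9. N4 carries a formal positive charge and C9 a formal negative charge, and the two atoms are joined by a triple bond. C9 has N4 as its sole neighbour. The two formal charges cancel, and the molecule as a whole is neutral.

The product is a methyl ester as well, and its chain ends in a cyano group. C2 is now bonded to C9, and C9 is joined to N4 by a triple bond, as drawn. N4 is the terminal atom of the chain, and neither N4 nor C9 bears a formal charge. Reactant and product contain the same atoms, so the two are isomers. The end group has been turned round on C2: the atom bonded to C2 is N4 on the left of the reaction and C9 on the right.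

Now for what stands at the reacting atoms. C2 is a methylene carbon. It bears two hydrogens and one carbon of the chain, and its remaining bond goes to N4 in the reactant and to C9 in the product. C2 carries no branch. Its neighbour along the chain is a further methylene group, and two methylene groups separate C2 from the carbonyl carbon of the ester. N4 and C9 bear nothing beyond what has been named. The ester group, with its carbonyl oxygen and its methoxy group, is drawn alike on both sides, and so are the two methylene groups next to it. Neither structure holds a ring; both are open chains.

A bond's progress is the share made of its change in Wiberg bond order from end to end of the path; the energies, electronic, in the gas phase, at B3LYP-D3(BJ)/def2-SVP, count from the minimum at the reactant end of the path. The step has a barrier of 43.0 kcal/mol and a reaction energy of -19.9 kcal/mol. The saddle point has C2-C9 at 1.81 Å (bond order 0.54) and C2-N4 at 1.88 Å (bond order 0.44). On the mean the two forming and breaking bonds have come 54% of their way at the saddle point; the 195 steps of its class computed alike show a median of 61%, eight of ten between 53% and 62%: this step lies at the lower edge of that span. Three classes computed alike, in the order of their median reaction energies, each with that median and with the median of how far the bonds have come at its saddle points: a 1,3-dipolar cycloaddition of an azide to an alkyne, 145 steps: -66.6 kcal/mol, 22%; this step's class, 195 steps: -19.3 kcal/mol, 61%; a cheletropic loss of carbon monoxide from a cyclic ketone to a diene, 333 steps: +28.4 kcal/mol, 58%.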